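Start with what sits where in `CO/[CH:2]=[CH:4]/[CH:6]=[CH2:1].FC(F)[CH:8]=[O:9]>>CO[C@@H:2]1[CH:4]=[CH:6][CH2:1][O:9][C@H:8]1C(F)F`. The methoxy group stands on C2, at one end of the four-carbon chain, and C1 at the other end is a bare methylene. On the other partner, a difluoromethyl group stands directly on the aldehyde carbon C8, which carries O9. The new bonds C2-C8 and C1-O9 close a ring of six atoms with one oxygen in it. C4-C6 rises to a double bond, while C2-C4, C6-C1 and C8-O9 each drop to a single bond.

The step drawn here, read from left to right, is a hetero-Diels-Alder reaction of a diene with a heterodienophile.

From the structures one would expect the methoxy group to make the four-carbon unit electron-rich, and the two fluorines should make the aldehyde strongly electron-poor. The forecaster reasoned that the methoxy group pushed electron density toward C1, so C1 would prefer to bond to C8. The forecaster judged the drawn pairing of C8 with C2 a mismatch that would cost part of the stabilisation of the polar match. The forecaster thought the strong activation of the aldehyde would still keep the barrier in check. For the whole step, the ring closure should be clearly exothermic, with two sigma bonds gained for a carbon-carbon pi bond and a carbon-oxygen pi bond. The forecaster expected less release than in all-carbon versions because the lost carbonyl pi bond would be strong.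

What follows is electronic energy at ωB97M-V/def2-TZVP on geometries from B3LYP-D3(BJ)/def2-SVP in the gas phase, with each barrier counted from the separated molecules, wherever nothing else is named. The exo transition state stands at a 26.0 kcal/mol barrier in electronic energy above the separated molecules at ωB97M-V/def2-TZVP//B3LYP-D3(BJ)/def2-SVP in the gas phase. The blind forecast of 23.0 kcal/mol for the barrier in electronic energy above the separated molecules at ωB97M-V/def2-TZVP//B3LYP-D3(BJ)/def2-SVP in the gas phase came out 3.0 kcal/mol too low.

Zero-point energy is the energy of vibration that a molecule keeps even in its lowest state. With that term counted, the step shows a 28.0 kcal/mol barrier in electronic energy with zero-point energy above the separated molecules at ωB97M-V/def2-TZVP//B3LYP-D3(BJ)/def2-SVP in the gas phase. Enthalpy comes next, with a 26.9 kcal/mol barrier in enthalpy above the separated molecules at ωB97M-V/def2-TZVP//B3LYP-D3(BJ)/def2-SVP in the gas phase. Moving to free energy gives a 41.8 kcal/mol barrier in free energy (harmonic, 1 atm) above the separated molecules at ωB97M-V/def2-TZVP//B3LYP-D3(BJ)/def2-SVP in the gas phase. A different treatment of the low modes gives a 42.2 kcal/mol barrier in free energy (low modes after Grimme, 1 atm) above the separated molecules at ωB97M-V/def2-TZVP//B3LYP-D3(BJ)/def2-SVP in the gas phase. The standard state is the remaining choice, and here the step shows a 39.9 kcal/mol barrier in free energy (harmonic, 1 M) above the separated molecules at ωB97M-V/def2-TZVP//B3LYP-D3(BJ)/def2-SVP in the gas phase and a 40.3 kcal/mol barrier in free energy (low modes after Grimme, 1 M) above the separated molecules at ωB97M-V/def2-TZVP//B3LYP-D3(BJ)/def2-SVP in the gas phase.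

The path ends with a reaction energy of -26.3 kcal/mol in electronic energy between the minima at the two ends of the path at ωB97M-V/def2-TZVP//B3LYP-D3(BJ)/def2-SVP in the gas phase. The calculation also has a reaction energy of -23.2 kcal/mol in electronic energy between the minima at the two ends of the path at B3LYP-D3(BJ)/def2-SVP in the gas phase. The two sides show a reaction energy of -26.8 kcal/mol in electronic energy between the separate, relaxed molecules of the two sides at ωB97M-V/def2-TZVP//B3LYP-D3(BJ)/def2-SVP in the gas phase. The blind forecast of -25.0 kcal/mol for the reaction energy in electronic energy between the separate, relaxed molecules of the two sides at ωB97M-V/def2-TZVP//B3LYP-D3(BJ)/def2-SVP in the gas phase came out 1.8 kcal/mol too high, which counts as a hit.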